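To the forecaster, the first thought on seeing the two structures was that a comfortable ring would be traded for an uncomfortable one. The starting material `O=[c:6]1[nH][c:2](O)[cH:7][nH:5]1` is a five-membered ring that holds two ring nitrogens, a carbonyl carbon C6, and a carbon C2 that carries a hydroxyl group. The product `[H]/[N:5]=[CH:7]/[C:2]1(O)N[C:6]1=O` is a three-membered ring made of C6, C2 and the other ring nitrogen. N5 now stands outside that ring and is drawn with a double bond to C7.

Read off the drawings, the bookkeeping is short. C6-C2 forms. N5-C6 breaks. N5-C7 rises to a double bond and C2-C7 drops to a single bond. The four reacting atoms C6, C2, C7 and N5 make a ring of four at the transition state.

The forecaster reasoned that the cyclic delocalization of the starting ring would be destroyed. It reasoned that a carbonyl carbon inside a three-membered ring would add a further cost, and that the hydroxyl group on C2 would become a plain alcohol cut off from any conjugation. In the forecaster's view the new imine would repay only part of this. The forecaster concluded that the step should be strongly uphill. From that it inferred a late transition state, with the new carbon-carbon bond expected to be well on its way and the carbon-nitrogen bond expected to be considerably stretched. The forecaster argued that the carbonyl carbon would have only a short way to travel across a small ring, so that the geometry should be tight. On the barrier, the forecaster thought that paying for all of this in one motion should demand a very large climb.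

Now to the geometry that the calculation gives. In the starting ring it puts N5-C6 at 1.39 Å at the reactant end of the path. The finished small ring has C6-C2 at 1.50 Å at the product end of the path. Between these two ends the saddle point shows 2.12 Å for C6-C2 and 2.35 Å for N5-C6 at the transition state.

How far has each bond come at that point? A word on terms: by bond order is meant the Wiberg bond order in the IAO basis, by charge the IAO charge, at B3LYP-D3(BJ)/def2-SVP. The calculation finds C6-C2 with a bond order of 0.21 at the transition state and N5-C6 with a bond order of 0.20. The two flanking bonds come out as N5-C7 with a bond order of 1.66 and C2-C7 with a bond order of 1.27. Expressed as progress, N5-C6 stands at 84% of its change in bond order, while C6-C2 stands at 23% of its change in bond order. As for the sequence, along the path N5-C6 changes before C6-C2. According to the calculation, the two forming and breaking bonds have made 54% of their change in bond order on average at the transition state, and the path has a single stage.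

The charges tell where the electrons sit while the carbonyl carbon is in transit. The calculation starts with N5 with a charge of -0.30 e at the reactant end of the path and C6 with a charge of 0.47 e. At the saddle point it gives N5 with a charge of -0.52 e at the transition state and C6 with a charge of 0.54 e.

Then the energies, with their convention: barriers are counted from the minimum at the reactant end of the path; unless something else is named they are given in electronic energy, in the gas phase, at ωB97M-V/def2-TZVP//B3LYP-D3(BJ)/def2-SVP. For the step as a whole the calculation gives a reaction energy of 49.9 kcal/mol in electronic energy between the minima at the two ends of the path at ωB97M-V/def2-TZVP//B3LYP-D3(BJ)/def2-SVP in the gas phase. For the climb, with three functionals set side by side, the same saddle point gives a barrier in electronic energy above the minimum at the reactant end of the path in the gas phase of 84.8 kcal/mol at B3LYP-D3(BJ)/def2-SVP, 87.9 kcal/mol at M06-2X/def2-TZVP and 86.3 kcal/mol at ωB97M-V/def2-TZVP.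

That leaves the guesses, one by one. On the height of the climb, the blind forecast of 75.0 kcal/mol for the barrier in electronic energy above the minimum at the reactant end of the path at ωB97M-V/def2-TZVP//B3LYP-D3(BJ)/def2-SVP in the gas phase came out 11.3 kcal/mol too low. On the bond that is being made, the blind forecast of 1.85 Å for C6-C2 at the transition state came out 0.27 Å too short. On the bond that is being given up, the forecast of 2.05 Å for N5-C6 came out 0.30 Å too short. On where the saddle point lies along the way, the blind forecast that the transition state would be late does not hold: the saddle point is central.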